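Two new bonds have to be made in `c1ccc([N+:4](=[CH2:1])[O-:8])cc1.C[C:2]#[C:9]c1ccco1>>C[C:2]1=[C:9](c2ccco2)[O:8][N:4](c2ccccc2)[CH2:1]1`: C1-C2 forms between the methylene carbon of one molecule and an alkyne carbon of the other, and O8-C9 forms between the oxygen of that same molecule and the remaining alkyne carbon. One molecule is a nitrone, with C1, N4 and O8 in a row. C1 is a methylene end that carries two hydrogens and is double-bonded to N4. N4 carries the formal positive charge and a phenyl ring, and O8, with the formal negative charge, is bonded to N4 alone. The other molecule is an unsymmetrical internal alkyne. Its triple bond runs between C2 and C9; C2 bears a methyl group, and C9 bears a furan ring, joined through the ring carbon next to the furan oxygen. Neither alkyne carbon has a hydrogen. On the nitrone side, C1-N4 drops to a single bond, and on the alkyne side, C2-C9 goes from a triple to a double bond. The product has a new ring of five atoms, made up of C1, C2, C9, O8 and N4, and the formal charges are gone. C9 now bears O8 beside its furan ring, and C2 bears C1 beside its methyl group.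

Of this reaction's class 57 reactions are computed by us and summarised on a card (the numbers of one class's reactions, counted together); each is, as drawn, a 1,3-dipolar cycloaddition of a nitrone to an alkyne; they all pair a nitrone with a disubstituted alkyne. The level is ωB97M-V/def2-TZVP//B3LYP-D3(BJ)/def2-SVP in the gas phase, the energies are electronic, and a barrier counts from the separated molecules. The card's median barrier is 12.0 kcal/mol, and eight of ten of its barriers lie between 6.5 kcal/mol and 14.5 kcal/mol. On its own members, one left out at a time, the card's estimate errs by 2.3 kcal/mol on the mean and stays within two kcal/mol for 61% of them. The card's estimate for this reaction, made without it, comes to 12.0 kcal/mol. Computed for this reaction itself, the barrier is 11.6 kcal/mol. Against the card's middle eight tenths this barrier lies inside the span. The estimate is 0.4 kcal/mol too high; this miss is smaller than the card's mean error, 2.3 kcal/mol. At the saddle point, C1-C2 measures 2.07 Å to 2.28 Å in eight of ten of the card's reactions, 2.20 Å by the card's estimate and 2.15 Å in the calculation; O8-C9 measures 2.02 Å to 2.32 Å in eight of ten of the card's reactions, 2.12 Å by the card's estimate and 2.33 Å in the calculation.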